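`CC(=O)C1CC[C:9](=[O+:5][O-:8])[CH2:4]C1`

A six-membered carbon ring carries an acetyl group at one carbon and, across the ring, the reacting unit. C9 is a ring carbon, double-bonded to O5, which bears a formal positive charge. O5 is bonded to O8, the end oxygen, which bears a formal negative charge. Next to C9 stands C4, a ring methylene, and H4 is one of its two hydrogens. The acetyl group is attached to neither C4 nor C9.

Which bonds change? The drawn reaction settles that: `CC(=O)C1CC[C:9](=[O+:5][O-:8])[CH2:4]C1>>CC(=O)[C@@H]1CC[C:9]([O:5][OH:8])=[CH:4]C1`. H4 leaves C4 and ends up on O8, so the H4-O8 bond forms and the H4-C4 bond breaks. C4-C9 rises to a double bond, and C9-O5 drops to a single bond. On the right, the formal charges on O5 and O8 are gone. The step drawn here, read from left to right, is a 1,4-shift of a hydrogen from the syn alkyl group of a carbonyl oxide to its end oxygen.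

Where do the structures of this step come from? The saddle point and the minima on both sides were optimised at B3LYP-D3(BJ)/def2-SVP, in the gas phase. Every other level named from here on is a single point on those geometries. For the energies that come next, unless something else is named, barriers are counted from the reactant at its lowest located minimum and given in electronic energy, in the gas phase, at B3LYP-D3(BJ)/def2-SVP.

What does a change of level do to the barrier? Start with the functional of the geometry's own level, with and without its dispersion term. At B3LYP-D3(BJ)/def2-SVP, in electronic energy, the D3(BJ) dispersion term raises the barrier, counted from the reactant at its lowest located minimum, by 1.1 kcal/mol. Then comes a change of functional and of basis set in one move. In electronic energy in the gas phase, the change from B3LYP-D3(BJ)/def2-SVP to M06-2X/6-311+G(d,p)//B3LYP-D3(BJ)/def2-SVP raises the barrier, counted from the reactant at its lowest located minimum, by 1.2 kcal/mol.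

How high is the barrier for moving H4 from carbon to oxygen? The barrier in electronic energy above the reactant at its lowest located minimum in the gas phase, always with the saddle point and the minima on both sides as optimised at B3LYP-D3(BJ)/def2-SVP, comes to 15.7 kcal/mol at B3LYP-D3(BJ)/def2-SVP, 14.6 kcal/mol at B3LYP/def2-SVP and 16.9 kcal/mol at M06-2X/6-311+G(d,p).

And how do the two ends of the step lie, the reactant `CC(=O)C1CCC(=[O+][O-])CC1` and the product `CC(=O)[C@H]1CC=C(OO)CC1`? The calculation arrives at a reaction energy of -18.2 kcal/mol between the reactant and the product, each at its lowest located minimum, in electronic energy at B3LYP-D3(BJ)/def2-SVP in the gas phase. Next in the same order stands a reaction energy of -19.6 kcal/mol between the reactant and the product, each at its lowest located minimum, in electronic energy at B3LYP/def2-SVP//B3LYP-D3(BJ)/def2-SVP in the gas phase. Then comes a reaction energy of -23.0 kcal/mol between the reactant and the product, each at its lowest located minimum, in electronic energy at M06-2X/6-311+G(d,p)//B3LYP-D3(BJ)/def2-SVP in the gas phase.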